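The forecaster could see the structures, the bonds that change, the level and the medium. It could not see a single number of the calculation. I start where it started. I write the step down: `CC[N:4]1CCCC1.C[CH2:9][Cl:1]>>CC[N+:4]1([CH2:9]C)CCCC1.[Cl-:1]`. As drawn, from left to right, this step is a Menshutkin reaction (an amine with an alkyl halide). Partner A is `CC[N:4]1CCCC1`, which bears N4, and partner B is `C[CH2:9][Cl:1]`, which bears Cl1 and C9.

I read the drawing. Partner A has a five-membered ring. N4 sits in that ring and carries an ethyl group. C9 is a methylene carbon, and it bears Cl1 and a methyl group. N4-C9 forms. C9-Cl1 breaks. The left side holds two neutral molecules. The right side holds a cation, with four bonds on N4, and a chloride anion. The rest is reasoning, and I take the forecaster's in order.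

The forecaster pictured N4 attacking C9 from the side opposite Cl1. It reasoned that the ring would tie back two of the substituents on nitrogen. The ethyl group should still get in the way somewhat. The forecaster judged that the methyl group beside C9 would slightly hinder the approach. It thought chloride a moderately good leaving group. The forecaster reasoned that joining two molecules would cost entropy and would put the free energy of activation above the electronic barrier. The forecaster concluded with one figure for that free energy barrier.

Then the geometry. The forecaster reasoned that C9-Cl1 would have to stretch considerably for chloride to depart. It expected N4-C9 to be clearly engaged and still well short of the eventual single bond. The forecaster argued that solvent would stabilise the developing charges. The structure should then sit neither very early nor very late. The forecaster concluded that the transition state would be central.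

I turn to the calculation, one item at a time. I begin with the overall course of the step. Along the path the bonds change in one stage.

Now the lengths, and I begin with the bond that forms. The product carries N4-C9 measuring 1.52 Å at the product end of the path. The saddle point shows N4-C9 measuring 2.34 Å at the transition state. The forecast of 2.10 Å for N4-C9 was 0.24 Å too short.

I commit to that and move to the bond that breaks. Partner B starts out with C9-Cl1 measuring 1.85 Å at the reactant end of the path, and the optimised saddle point has C9-Cl1 measuring 2.29 Å at the transition state. The forecast of 2.42 Å for C9-Cl1 was 0.13 Å too long, which counts as a hit.

I leave the lengths now. I need a second yardstick. By bond order is meant the Wiberg bond order in the IAO basis, by charge the IAO charge, at B3LYP-D3(BJ)/ma-def2-SVP (with p functions on hydrogen).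

With that fixed, how far has each bond come? The saddle point carries a bond order of 0.27 for N4-C9 at the transition state and a bond order of 0.50 for C9-Cl1. For the bond that forms, N4-C9 has covered 28% of the way to its product bond order. For the bond that breaks, C9-Cl1 has covered 46% of the way to its product bond order. Now I take both at once: the two forming and breaking bonds have made 37% of their change in bond order on average. As for the look of the saddle point, the blind forecast that the transition state would be central does not hold: the transition state is early.

Next, the atoms. I set each one beside itself, reactant end and saddle point. The nitrogen comes with -0.26 e on N4 at the reactant end of the path and -0.18 e on N4 at the transition state. The methylene carbon comes with -0.17 e on C9 at the reactant end of the path and -0.06 e on C9 at the transition state. The chlorine comes with -0.21 e on Cl1 at the reactant end of the path and -0.61 e on Cl1 at the transition state. I count the same thing by molecule. Partner A has given up 0.23 e of charge at the transition state, and partner B has taken up 0.23 e of charge at the transition state.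

That leaves the energies. I fix the terms for them here. Barriers are counted from the separated molecules; the geometries were optimised in that medium too; unless something else is named they are given in free energy (low modes after Grimme, 1 M), in a conductor-like polarizable continuum model of acetonitrile, at B3LYP-D3(BJ)/def2-TZVP//B3LYP-D3(BJ)/ma-def2-SVP (with p functions on hydrogen).

I look at the two ends of the step. Between them the calculation has a reaction energy in free energy (low modes after Grimme, 1 M) between the separate, relaxed molecules of the two sides at B3LYP-D3(BJ)/def2-TZVP//B3LYP-D3(BJ)/ma-def2-SVP (with p functions on hydrogen) in a conductor-like polarizable continuum model of acetonitrile that comes to -10.6 kcal/mol.

Now the saddle point itself. What does it cost to pull each molecule into its geometry there? The electronic distortion energy of partner A at B3LYP-D3(BJ)/ma-def2-SVP (with p functions on hydrogen) in a conductor-like polarizable continuum model of acetonitrile, 2.9 kcal/mol, is smaller than that of partner B, 17.6 kcal/mol. Then I bring in the contact between the two. The 2.9 kcal/mol of electronic energy to distort partner A, the 17.6 kcal/mol of electronic energy to distort partner B and the electronic interaction energy of -12.2 kcal/mol between them add up to the barrier of 8.3 kcal/mol in electronic energy above the separated molecules at B3LYP-D3(BJ)/ma-def2-SVP (with p functions on hydrogen) in a conductor-like polarizable continuum model of acetonitrile.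

One question remains: how high is the climb in free energy? The calculation arrives at a barrier of 22.4 kcal/mol in free energy (low modes after Grimme, 1 M) above the separated molecules at B3LYP-D3(BJ)/def2-TZVP//B3LYP-D3(BJ)/ma-def2-SVP (with p functions on hydrogen) in a conductor-like polarizable continuum model of acetonitrile. The blind forecast of 27.0 kcal/mol for the barrier in free energy (low modes after Grimme, 1 M) above the separated molecules at B3LYP-D3(BJ)/def2-TZVP//B3LYP-D3(BJ)/ma-def2-SVP (with p functions on hydrogen) in a conductor-like polarizable continuum model of acetonitrile was 4.6 kcal/mol too high.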